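The bonds are what I look for in `Cl[C:1]1=[CH:3]C[CH:5]=[CH:2]1.CCC/[CH:4]=[N:9]/C>>CCC[C@H:4]1[C@H:3]2C[C@H:5]([CH:2]=[C:1]2Cl)[N:9]1C`: C3-C4 forms and C5-N9 forms. C4-N9 drops to a single bond. C3-C1 drops to a single bond, C2-C5 drops to a single bond, and C1-C2 rises to a double bond. I see no pair of bonded atoms come apart.

Now I place the atoms. The diene is `Cl[C:1]1=[CH:3]C[CH:5]=[CH:2]1`. It runs C3, C1, C2, C5, with chlorine on C1 and a methylene carbon linking C3 and C5. The other partner is an imine, and its double bond is C4-N9. C3 is the diene end that meets C4. C5 is the diene end that meets N9. At the transition state the reacting atoms form a ring of six atoms: C3, C1, C2, C5, N9, C4. I keep that ring in mind for every member. N9 carries a methyl group in every imine.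

What varies is the group on C4, and C4 is itself a reacting atom. I have four imines: propyl in `CCC/[CH:4]=[N:9]/C`, cyclopropyl in `C/[N:9]=[CH:4]/C1CC1`, 3-furyl in `C/[N:9]=[CH:4]/c1ccoc1` and ethyl in `CC/[CH:4]=[N:9]/C`. I sort them as drawn. Propyl and ethyl are open chains, of three and two carbons. Cyclopropyl is a ring of three carbons, joined to C4 through a ring carbon. 3-furyl is a ring of five atoms, four carbons and one oxygen, also joined to C4 through a ring carbon. So I have two open chains and two rings.

My questions are plain. How high is the climb for each imine? What else changes from one imine to the next? What happens at the two new bonds at the transition state?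

I take the climb now. Unless something else is named, barriers are counted from the separated molecules and given in electronic energy, in the gas phase, at ωB97M-V/def2-TZVP//B3LYP-D3(BJ)/def2-SVP. I set an open chain beside the ring of three. The barrier in electronic energy above the separated molecules at ωB97M-V/def2-TZVP//B3LYP-D3(BJ)/def2-SVP in the gas phase for the propyl member, 23.4 kcal/mol, and that for the cyclopropyl member, 24.1 kcal/mol, are about the same. Then I turn to the ring of five. The 3-furyl imine comes in with a 22.9 kcal/mol barrier in electronic energy above the separated molecules at ωB97M-V/def2-TZVP//B3LYP-D3(BJ)/def2-SVP in the gas phase for the 3-furyl member. The ethyl imine has a 23.9 kcal/mol barrier in electronic energy above the separated molecules at ωB97M-V/def2-TZVP//B3LYP-D3(BJ)/def2-SVP in the gas phase for the ethyl member. Over the four imines I get a range of 1.2 kcal/mol between the lowest and the highest value of the barrier in electronic energy above the separated molecules at ωB97M-V/def2-TZVP//B3LYP-D3(BJ)/def2-SVP in the gas phase in the series.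

Does the reaction energy change along with the barrier? I go through it imine by imine. For the propyl imine I note a reaction energy of -19.0 kcal/mol in electronic energy between the separate, relaxed molecules of the two sides at ωB97M-V/def2-TZVP//B3LYP-D3(BJ)/def2-SVP in the gas phase for the propyl member. The cyclopropyl imine shows a reaction energy of -17.7 kcal/mol in electronic energy between the separate, relaxed molecules of the two sides at ωB97M-V/def2-TZVP//B3LYP-D3(BJ)/def2-SVP in the gas phase for the cyclopropyl member. Next I write down the 3-furyl imine, with a reaction energy of -17.5 kcal/mol in electronic energy between the separate, relaxed molecules of the two sides at ωB97M-V/def2-TZVP//B3LYP-D3(BJ)/def2-SVP in the gas phase for the 3-furyl member. And the ethyl imine has a reaction energy of -18.6 kcal/mol in electronic energy between the separate, relaxed molecules of the two sides at ωB97M-V/def2-TZVP//B3LYP-D3(BJ)/def2-SVP in the gas phase for the ethyl member.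

Now I go to the geometry of the saddle point. I take one new bond at a time, starting from the bond on C4. In rising order of the length of C3-C4 at the transition state: the ethyl member, 2.08 Å, and the propyl member, 2.08 Å, and the cyclopropyl member, 2.11 Å, about the same; the 3-furyl member, 2.19 Å. Then I take the bond on N9. In rising order of the length of C5-N9 at the transition state: the 3-furyl member, 2.01 Å; the cyclopropyl member, 2.08 Å; the propyl member, 2.14 Å, and the ethyl member, 2.15 Å, about the same.

I turn to the two new bonds once more. By bond order is meant the Wiberg bond order in the IAO basis, at B3LYP-D3(BJ)/def2-SVP. How far has each come in the propyl imine? C3-C4 has made 47% of its change in bond order at the transition state of the propyl member, and C5-N9 has made 39% of its change in bond order. The cyclopropyl imine is next. C3-C4 has made 46% of its change in bond order at the transition state of the cyclopropyl member, and C5-N9 has made 43% of its change in bond order. I commit to one statement here: at the transition state of the cyclopropyl member, C3-C4 and C5-N9 are about equally far along. I ask again for the 3-furyl imine. C3-C4 has made 42% of its change in bond order at the transition state of the 3-furyl member, and C5-N9 has made 48% of its change in bond order. The ethyl imine remains. C3-C4 has made 47% of its change in bond order at the transition state of the ethyl member, and C5-N9 has made 39% of its change in bond order. One question is left: where does the saddle point sit along the path? The transition state is central in all four members.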